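`C[Si](C)(C)[N:1]=[N+:8]=[N-:2].C/[CH:6]=[CH:9]/C=O>>C[Si](C)(C)[N:1]1[N:8]=[N:2][C@@H:6](C)[C@@H:9]1C=O`

`N#Cc1ccc([N:1]=[N+:8]=[N-:2])cc1.C/[CH:6]=[CH:9]/C=O>>C[C@H:6]1[N:2]=[N:8][N:1](c2ccc(C#N)cc2)[C@@H:9]1C=O`

Read from left to right, both reactions drawn here are of one class: each is a 1,3-dipolar cycloaddition of an azide to an alkene.

The single change between the two structures is the group on N1. In the trimethylsilyl member, N1 is bonded to a silicon atom that bears three methyl groups; in the 4-cyanophenyl member, N1 is bonded to a carbon atom of a benzene ring whose cyano group stands para to that carbon. Each azide is a chain of three nitrogen atoms, N1, N8 and N2, drawn with a formal positive charge on the central N8 and a formal negative charge on the terminal N2. The partner in both reactions is crotonaldehyde, a trans alkene with the double bond C9-C6: C6 bears a methyl group, and C9 bears the aldehyde group. Both reactions make the same bond changes. N1-C9 forms and N2-C6 forms, and no bond is drawn as breaking. C9-C6 drops to a single bond, and N1-N8 drops to a single bond. The varied group sits directly on N1, an atom that gains a bond; the cyano group of the 4-cyanophenyl member stands further off, on the far side of the ring. Each product is a triazoline, a ring of five atoms in the order N1, N8, N2, C6, C9, with a double bond between N8 and N2. In each product N1 keeps the varied group, C9 the aldehyde group and C6 the methyl group.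

Which barrier is the lower is said only for gaps over 1.0 kcal/mol; the zero of both barriers is the separated molecules; electronic energy and the level B3LYP-D3(BJ)/def2-SVP hold for every barrier here; no structure is optimised anew in the solvent model: the geometries are the gas-phase ones.

The barriers in the gas phase are 14.1 kcal/mol for the trimethylsilyl member and 12.7 kcal/mol for the 4-cyanophenyl member, a gap of 1.4 kcal/mol with the 4-cyanophenyl member as the lower.

The trimethylsilyl member comes to a barrier of 17.1 kcal/mol in a conductor-like polarizable continuum model of acetonitrile, the 4-cyanophenyl member to one of 15.0 kcal/mol; between the two lies a gap of 2.1 kcal/mol, the 4-cyanophenyl member being the lower.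

With the change of medium the trimethylsilyl member's barrier moves by +3.0 kcal/mol and the 4-cyanophenyl member's by +2.3 kcal/mol; the gap between the two, counted as the 4-cyanophenyl member's barrier less the trimethylsilyl member's, changes from -1.4 kcal/mol to -2.1 kcal/mol, by 0.7 kcal/mol.

Taking the counted pairs of the class together, 490 pairs of 505 reactions, the median size of a barrier's move is 1.4 kcal/mol, that of a gap's move 0.5 kcal/mol; 1.1 kcal/mol or less holds for eight of ten gaps; where the gap is called in the gas phase, in 278 pairs, the order holds in the conductor-like model of acetonitrile in 228, turns in none and is too close to call in 50; the count holds this pair too.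

As for a further pair of this class, the gap in the conductor-like model of acetonitrile is usually found within 1.1 kcal/mol of the gap in the gas phase; against a gap's 0.5 kcal/mol, a barrier's own median move is 1.4 kcal/mol: twice as much or more; how true the continuum model is lies outside these numbers.

This pair's gap moves by 0.7 kcal/mol, within the 1.1 kcal/mol that eight of ten keep; and the order stands: the lower barrier is the 4-cyanophenyl member's in the gas phase and in the conductor-like model of acetonitrile.

How often such an estimate holds was counted on some computed cases of the class; for further cases it may hold less often.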